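How high is the barrier to closing this open chain into a ring, and how much does that figure depend on the surroundings?

Let us begin with the groups as drawn in `C/[N:4]=[C:7](\C)[CH-:8][N+:9]#[C:5]c1cccc(Cl)c1>>C[n:4]1[c:7](C)[cH:8][n:9][c:5]1-c1cccc(Cl)c1`. N4 carries a methyl group and is doubly bonded to C7. C7 carries a second methyl group and is singly bonded to C8, which holds one hydrogen and a formal negative charge. C8 is joined to N9, which bears a formal positive charge and is triply bonded to C5. C5 carries the aryl group, a benzene ring with a chlorine at the meta position.

Now read along the reactant. The atoms run N4, C7, C8, N9, C5 in one open chain, and its two ends, N4 and C5, are unbonded. In the product those two ends are joined. The product as drawn holds a five-membered ring of three carbons and two nitrogens, and the chlorophenyl ring stays outside it as a substituent.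

Which bonds must change? One bond forms, C5-N4, and nothing breaks. The other three bonds stay in place and change their order: C5-N9 drops from a triple to a double bond, C7-N4 drops to a single bond, and C8-C7 rises to a double bond. The formal charges on C8 and N9 are gone in the product as drawn. Every substituent stays on its atom: the methyl groups on N4 and C7 are ring neighbours, the aryl group on C5 stands between the two nitrogens, and the hydrogen on C8 stands between C7 and N9.

The question now is what it takes to reach the saddle point between these two structures.

Each number in a solvent rests on single points at the gas-phase geometries, in electronic energy at B3LYP-D3(BJ)/def2-SVP, and is set against the gas phase; the barrier is counted from the minimum at the reactant end of the path; up to 0.5 kcal/mol counts as about the same. For the closure of C5-N4 the calculation gives a barrier of 1.3 kcal/mol in the gas phase. Acetonitrile raises the barrier by 0.8 kcal/mol in the conductor-like model and raises it by 1.0 kcal/mol in SMD. Toluene raises the barrier by 0.4 kcal/mol in the conductor-like model and raises it by 0.6 kcal/mol in SMD: the first counts as about the same as in the gas phase. In the conductor-like model the barrier comes out about the same in acetonitrile and in toluene: 0.4 kcal/mol apart. By charge is meant the IAO charge. The labelled atoms are the five atoms of the drawn chain, N4, C7, C8, N9 and C5: at them C5-N4 forms, C5-N9 drops from a triple to a double bond, C7-N4 drops to a single bond and C8-C7 rises to a double bond. Signs aside, the labelled atoms bear 0.18 e more charge at the transition state than at the reactant end of the path. In every 100 steps computed alike whose labelled atoms bear over 0.10 e more charge, signs aside, at the transition state, acetonitrile in the conductor-like model lowers the barrier in 62, raises it in 17 and leaves it about the same in 21: this step belongs to the 17 with the higher barrier; in SMD acetonitrile raises this step's barrier.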